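`O=[C:10]1[O:7][C@@H:2]2[CH:9]=[CH:11][C@@:3]1(C(F)(F)F)[CH:4]=[C:1]2c1ccco1>>O=[C:10]=[O:7].FC(F)(F)[c:3]1[cH:11][cH:9][cH:2][c:1](-c2ccco2)[cH:4]1`

`CC(C)(C)[C:1]1=[CH:4][C@:3]2(C(F)(F)F)[C:10](=O)[O:7][C@H:2]1[CH:9]=[CH:11]2>>O=[C:10]=[O:7].CC(C)(C)[c:1]1[cH:2][cH:9][cH:11][c:3](C(F)(F)F)[cH:4]1`

Taken from left to right as drawn, the one reaction is a retro-Diels-Alder loss of carbon dioxide from the bicyclic adduct of a 2-pyrone and an alkyne and so is the other.

One group is all that changes between the two structures: C1 carries a 2-furyl ring in the 2-furyl member and a tert-butyl group in the tert-butyl member. On the left-hand side of each reaction stands one bicyclic molecule. Its six-membered carbon ring runs C1, C2, C9, C11, C3, C4, with double bonds at C4-C1 and C11-C9 and a trifluoromethyl group on C3. An ester bridge, C10 with its carbonyl oxygen and then O7, spans the ring from C3 to C2. On the right-hand side stand two molecules: carbon dioxide, made of C10, O7 and the carbonyl oxygen, and a substituted benzene built from the six ring carbons. In both members C3-C10 breaks and C2-O7 breaks, and the bridge is gone on the right. O7-C10 rises to a double bond, so C10 ends up with two double bonds to oxygen. In the ring, C3-C11, C3-C4, C9-C2 and C2-C1 are drawn single on the left and are bonds of the benzene ring on the right, as are C11-C9 and C4-C1, drawn double on the left. The changed group sits next to a broken bond, on neither end of one: C1 itself keeps all its ring bonds, and it is joined directly to C2, which gives up O7. From C3, the ring atom at the other broken bond, C1 is further off, with C4 between them. On the right-hand side the group sits on C1 of the benzene ring, with C2 on one side and C4 on the other.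

The level B3LYP-D3(BJ)/def2-SVP and the gas phase are common to the four reaction energies; a difference of 1.0 kcal/mol or less is too close to call; above that, the lower reaction energy is the more negative or less positive one; for both members the reaction energy is taken between the separate, relaxed molecules of the two sides, right-hand side less left-hand side; neither kind of energy has structures of its own: structures and harmonic frequencies are those of B3LYP-D3(BJ)/def2-SVP; in the free energies the temperature is 298.15 K and each molecule is an ideal gas at 1 atm; two product molecules have more free motion than the one reactant had, and only the free energy counts that gain of entropy.

The reaction energies in electronic energy are -49.0 kcal/mol (the 2-furyl member) and -46.5 kcal/mol (the tert-butyl member); the two differ by 2.5 kcal/mol, with the 2-furyl member the lower.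

The 2-furyl member has a reaction energy of -63.2 kcal/mol in free energy, the tert-butyl member one of -60.7 kcal/mol; the difference comes to 2.5 kcal/mol, and the lower value belongs to the 2-furyl member.

On paper, the tert-butyl member's reaction forwards and the 2-furyl member's backwards add up to an exchange, whose energy is the tert-butyl member's reaction energy less the 2-furyl member's.

On going from electronic energy to free energy the reaction energy of the 2-furyl member shifts by -14.2 kcal/mol, the one of the tert-butyl member by -14.2 kcal/mol: the difference stays at +2.5 kcal/mol, the same to the tenth.

For this class the count runs over 326 pairs, which draw on 245 reactions: a pair's difference changes by a median of 0.4 kcal/mol, against 13.4 kcal/mol for a reaction energy alone, both as sizes; in eight pairs out of ten the change is 0.8 kcal/mol or less; 247 pairs can be ranked in electronic energy, and in free energy the ranking is unchanged in 213, reversed in none and lost, as too close, in 34; this pair is part of that count.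

If the pair is a new one of this class, the difference in free energy can be put equal to the one in electronic energy, a rule that is off by 0.8 kcal/mol or less eight times out of ten; the ranking is kept in 213 of 247 ranked pairs; single reaction energies are shifted at least twice as much, 13.4 kcal/mol against 0.4 kcal/mol in the median; the 0.8 kcal/mol reflects how the differences scatter, not how accurate the harmonic treatment is.

The rule holds exactly here: the difference is the same to the tenth at both settings; the 2-furyl member stays the lower member, in electronic energy and in free energy.

How often such an estimate holds was counted on some computed cases of the class; for further cases it may hold less often.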